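`C[C:5]#[CH:7].C1CC1[S:2][OH:6]`

Both reactions start from the same alkyne, `[CH:7]#[C:5]C`, and both partners carry a hydroxyl group on sulfur. The same bonds are drawn as changing in each: C5-H6 and C7-S2 form, and O6-H6 breaks. C7 is the terminal carbon of the alkyne, and C5 bears the methyl group. H6 passes from O6 to C5, S2 binds C7, and O6 stays on sulfur as the oxygen of the product.

What differs between the two? The cyclopropyl member is drawn as `C[C:5]#[CH:7].C1CC1[S:2][OH:6]>>C/[CH:5]=[CH:7]/[S@:2](C1CC1)=[O:6]`, and the 3-methoxyphenyl member as `C[C:5]#[CH:7].COc1cccc([S:2][OH:6])c1>>COc1cccc([S@@:2](/[CH:7]=[CH:5]/C)=[O:6])c1`. The one change is the group on S2. In the cyclopropyl member, S2 is bonded to a carbon of a three-membered ring. In the other member, it is bonded to a benzene ring with a methoxy group meta to the sulfur. S2 is an atom that gains a bond, and the varied group stands directly on it. This leaves three questions open: what the change does to the barrier, how the bonds stand at each transition state, and where each step ends.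

What happens to the barrier? Energies are given in electronic energy at ωB97M-V/def2-TZVP//B3LYP-D3(BJ)/def2-SVP in the gas phase and a barrier is counted from the separated molecules, unless something else is named. In the calculation, from the cyclopropyl member to the 3-methoxyphenyl member the barrier in electronic energy above the separated molecules at ωB97M-V/def2-TZVP//B3LYP-D3(BJ)/def2-SVP in the gas phase goes down by 2.5 kcal/mol, from 19.0 kcal/mol to 16.5 kcal/mol.

How do the bonds stand at the two transition states? For this question, the bond orders are of Wiberg's kind, in the IAO basis, at B3LYP-D3(BJ)/def2-SVP. The varied group is attached to S2, and the bond to ask about at the outset is C7-S2. The two bonds to H6 come next. The two members are about the same in the mean share of their change in bond order that the three forming and breaking bonds have made, the share of its change in bond order that C5-H6 has made, the share of its change in bond order that C7-S2 has made, the share of its change in bond order that O6-H6 has made and the synchronicity, all at the transition state.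

Within each member, how do the two bonds to H6 compare? H6 is shared between O6 and C5 on its way across. O6-H6 and C5-H6 are about equally far along at the transition state of the cyclopropyl member, and at the transition state of the 3-methoxyphenyl member, O6-H6 and C5-H6 are about equally far along.

Where does each step end? Each product has C7 bonded to S2 and the former H6 on C5, as in `C/C=C/[S@@](=O)C1CC1` and `C/C=C/[S@@](=O)c1cccc(OC)c1`. The calculation finds that the reaction energy in electronic energy between the separate, relaxed molecules of the two sides at ωB97M-V/def2-TZVP//B3LYP-D3(BJ)/def2-SVP in the gas phase for the cyclopropyl member, -29.3 kcal/mol, and that for the 3-methoxyphenyl member, -28.7 kcal/mol, are about the same.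

What remains is the barrier at the level used for the geometries. Computed that way, the barrier in electronic energy above the separated molecules at B3LYP-D3(BJ)/def2-SVP in the gas phase for the cyclopropyl member, 11.8 kcal/mol, and that for the 3-methoxyphenyl member, 11.1 kcal/mol, are about the same.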